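In `CC[N:6](/[CH:7]=[N:2]/C(F)(F)F)[C:9](C)=O>>CC/[N:6]=[CH:7]/[N:2](C(F)(F)F)[C:9](C)=O`, N6 of the reactant bears an ethyl group and an acetyl group, whose carbonyl carbon C9 also carries a methyl group and the carbonyl oxygen, and N6 has a single bond to C7. C7 is a methine carbon with one hydrogen and a double bond to N2, the second nitrogen, which bears a trifluoromethyl group. The two nitrogens stand one atom apart, with C7 between them, and C9 is bonded to N6 alone. The step drawn here, read from left to right, is a 1,3-shift of an acyl group between the two nitrogens of an amidine. Two bonds at C9 change: the C9-N6 bond breaks and the C9-N2 bond forms. Within the amidine, N6-C7 rises to a double bond and C7-N2 drops to a single bond. The product `CC/[N:6]=[CH:7]/[N:2]([C:9](C)=O)C(F)(F)F` has its acetyl group on N2, beside the trifluoromethyl group, and the ethyl group is now the one substituent on N6. On geometries from B3LYP-D3(BJ)/def2-SVP throughout: electronic energies in the gas phase, with barriers from the reactant at its lowest located minimum. From B3LYP-D3(BJ)/def2-SVP to ωB97M-V/def2-TZVP this step's barrier goes from 41.9 kcal/mol to 43.9 kcal/mol: by +2.0 kcal/mol. The median move among 86 steps of its class computed alike is +1.4 kcal/mol; eight of ten of those steps lie between +0.6 kcal/mol and +2.0 kcal/mol: this step lies at the upper edge of that span. The class's median added to the barrier at B3LYP-D3(BJ)/def2-SVP estimates the barrier at ωB97M-V/def2-TZVP for a next step computed alike, 0.8 kcal/mol being the allowance: eight of ten or more of the counted steps lay inside. Before anything is added, this step's two barriers stand 2.0 kcal/mol apart; once the median is added the distance is 0.6 kcal/mol (the sum: 43.3 kcal/mol): within the allowance. The 86 steps counted include this step.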